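`CO/[CH:1]=[CH:4]/[CH:8]=[CH:9]/C.C[CH:3]=[O:2]`

A methoxy group sits on C1 and a methyl group on C9, the two ends of a four-carbon chain, and a further methyl group sits on C3, the carbonyl carbon, in `CO/[CH:1]=[CH:4]/[CH:8]=[CH:9]/C.C[CH:3]=[O:2]>>CO[C@@H:1]1[CH:4]=[CH:8][C@H:9](C)[C@@H:3](C)[O:2]1`. As drawn, from left to right, this step is a hetero-Diels-Alder reaction of a diene with a heterodienophile. The diene is `C/[CH:9]=[CH:8]/[CH:4]=[CH:1]/OC`, with its carbons in the sequence C1, C4, C8, C9: C4-C1 and C9-C8 are drawn as double bonds, both trans, and C8-C4 is drawn as the single bond that links them. C1 bears the methoxy oxygen and one hydrogen, C9 bears the methyl group and one hydrogen, and the inner atoms C4 and C8 bear one hydrogen each. The heterodienophile is `C[CH:3]=[O:2]`, acetaldehyde, in which C3-O2 is the carbon-oxygen double bond; C3 bears a methyl group and one hydrogen, and O2 is bonded to C3 alone. Two bonds form: C9-C3 forms between the methyl-bearing end of the diene and the carbonyl carbon, and C1-O2 forms between the methoxy-bearing end and the carbonyl oxygen. No bond breaks. C4-C1 drops to a single bond, as do C9-C8 and C3-O2, and C8-C4 rises to a double bond. The new ring of `CO[C@@H:1]1[CH:4]=[CH:8][C@H:9](C)[C@@H:3](C)[O:2]1` has six atoms, five carbons and one oxygen, and C8-C4 is its one double bond. In it O2 stands between C1 and C3, C1 carries two oxygens, the methyl groups stand on the adjacent ring carbons C9 and C3, and the structure is drawn with a defined configuration at C1, C3 and C9. Both barriers are electronic energies in the gas phase, counted from the separated molecules, on geometries from B3LYP-D3(BJ)/def2-SVP. The transition state computed for this step is the exo one; the endo one lies lower in energy. 18.6 kcal/mol at B3LYP-D3(BJ)/def2-SVP, 22.2 kcal/mol at B3LYP-D3(BJ)/def2-TZVP: this step's barrier moves by +3.6 kcal/mol between the two. Among the 638 steps of its class computed alike the median move is +3.9 kcal/mol; between +3.0 kcal/mol and +4.9 kcal/mol lie eight of ten: this step lies inside that span. For a next step of this class computed alike: add the class's median to the barrier at B3LYP-D3(BJ)/def2-SVP and allow for 1.0 kcal/mol: so near the sum came to the barrier at B3LYP-D3(BJ)/def2-TZVP in eight of ten or more of these steps. For this step the sum is 22.5 kcal/mol and the barrier at B3LYP-D3(BJ)/def2-TZVP 22.2 kcal/mol: 0.3 kcal/mol apart, within the allowance.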